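`C1CO[B:6]([CH2:1][CH:7]=[CH2:5])O1.FC(F)[CH:9]=[O:8]`

Two bonds must form, C5-C9 and B6-O8, and one must break, C1-B6. Alongside them, C7-C1 rises to a double bond, C5-C7 drops to a single bond and O8-C9 drops to a single bond. All of this can be read straight off the drawings, and a sceptic starts with nothing else.

The boron compound is `C1CO[B:6]([CH2:1][CH:7]=[CH2:5])O1`: B6 stands in a five-membered ring with two oxygens and carries the chain C1, C7, C5, with the double bond between C5 and C7. The aldehyde is `FC(F)[CH:9]=[O:8]`, in which C9 carries a difluoromethyl group and a double bond to O8. In the product, C9 holds a hydrogen, the difluoromethyl group, O8 and C5, while B6 is bonded to O8 and keeps its ring. With its labels, the chair path runs `C1CO[B:6]([CH2:1][CH:7]=[CH2:5])O1.FC(F)[CH:9]=[O:8]>>FC(F)[C@H:9]([CH2:5][CH:7]=[CH2:1])[O:8][B:6]1OCCO1`.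

The reacting atoms B6, C1, C7, C5, C9 and O8 form a ring of six atoms at the transition state. The same bonds change on both paths, and the paths go by the shape of that ring: chair or boat. The chair path ends in `[CH2:1]=[CH:7][CH2:5][C@H:9]([O:8][B:6]1OCCO1)C(F)F`, the boat path in `[CH2:1]=[CH:7][CH2:5][C@@H:9]([O:8][B:6]1OCCO1)C(F)F`, and the two drawings are mirror images. The configuration drawn at C9 is arbitrary: the reactants are achiral, so each path gives both enantiomers. A shape word names a path and carries no number.

Three things have to be known. How far has each changing bond come at each transition state? How high is each barrier? Do the two products differ in energy?

Begin with the bonds. Any claim about how far a bond has come needs a definition. By bond order is meant the Wiberg bond order in the IAO basis, at B3LYP-D3(BJ)/def2-SVP.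

Follow the chair path to its saddle point. C5-C9 stands at 19% of its change in bond order at the chair transition state, B6-O8 stands at 45% of its change in bond order, and C1-B6 stands at 17% of its change in bond order.

Now the same three bonds on the boat path. C5-C9 stands at 24% of its change in bond order at the boat transition state, B6-O8 stands at 55% of its change in bond order, and C1-B6 stands at 22% of its change in bond order.

A share of bond change is no energy, and the barriers are still to be asked for. What convention do they need? Barriers are counted from the separated molecules; unless something else is named they are given in electronic energy, in the gas phase, at ωB97M-V/def2-TZVP//B3LYP-D3(BJ)/def2-SVP.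

How high is each barrier, and what is the gap between them? For the two paths, going from the boat path to the chair path lowers the barrier in electronic energy above the separated molecules at ωB97M-V/def2-TZVP//B3LYP-D3(BJ)/def2-SVP in the gas phase by 7.4 kcal/mol, from 10.6 kcal/mol to 3.2 kcal/mol. What verdict goes with that gap? The chair path is favoured over the boat path, of the paths computed.

A verdict on energy leaves open what differs between the two saddle points, and each question needs its own answer. How far have the three bonds come on average? The mean share of their change in bond order that the three forming and breaking bonds have made at the boat transition state, 34%, is larger than that at the chair transition state, 27%. And B6-O8 on its own? The share of its change in bond order that B6-O8 has made at the chair transition state, 45%, is smaller than that at the boat transition state, 55%.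

Where does B6-O8 stand against its neighbours within each transition state? At the chair transition state, C5-C9 is less advanced than B6-O8, and B6-O8 is further along than C1-B6 at the chair transition state. On the boat path, B6-O8 is further along than C5-C9 at the boat transition state, and B6-O8 is further along than C1-B6 at the boat transition state. And the remaining pair on the chair path? At the chair transition state, C5-C9 and C1-B6 are about equally far along.

What of the synchronicity? The synchronicity at the boat transition state, 0.69, and that at the chair transition state, 0.66, are about the same. Where do the saddle points stand along their paths? The transition state is early in both paths.

The third question is still open: do the two products differ in energy? The reaction energy in electronic energy between the separate, relaxed molecules of the two sides at ωB97M-V/def2-TZVP//B3LYP-D3(BJ)/def2-SVP in the gas phase on the boat path, -48.9 kcal/mol, and that on the chair path, -48.9 kcal/mol, are about the same.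

One check remains: what do the barriers come to at the level used for the geometries? The barrier in electronic energy above the separated molecules at B3LYP-D3(BJ)/def2-SVP in the gas phase on the boat path, 3.6 kcal/mol, is higher than that on the chair path, -2.2 kcal/mol.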